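Which bonds change in the step `C[C:6](=O)[N:4](C)/[C:8](C)=[N:1]/c1ccc(C#N)cc1>>C[C:6](=O)[N:1](c1ccc(C#N)cc1)/[C:8](C)=[N:4]/C`, and what barrier does the calculation give for it?

On the left, N4 bears a methyl group and an acetyl group, whose carbonyl carbon is C6, and it is joined by a single bond to C8; C8 bears a methyl group and is joined by a double bond to N1, and N1 bears a phenyl ring with a cyano group para to N1.

The step drawn here, read from left to right, is a 1,3-shift of an acyl group between the two nitrogens of an amidine.

In the reactant, N4 is bonded to C6, to C8 and to its methyl carbon, all by single bonds, while N1 has two neighbours, C8 and a carbon of the aryl ring. C6 carries its carbonyl oxygen and its methyl group on both sides of the arrow, so the group that changes place is the whole acetyl group, and C6 is the atom that changes partner. Between the two nitrogens stands C8, which stays bonded to both of them and keeps its methyl group. No atom carries a formal charge on either side, and no hydrogen moves. The cyano group takes no part in any bond change. In the product, C6-N1 is the new bond and C6-N4 is lost; N4-C8 rises to a double bond and C8-N1 drops to a single bond, so that N1 now bears the acetyl group and the aryl ring, and N4 bears its methyl group alone.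

Both barriers are electronic energies in the gas phase, counted from the reactant at its lowest located minimum, on geometries from B3LYP-D3(BJ)/def2-SVP.

This step's barrier is 30.4 kcal/mol at B3LYP-D3(BJ)/def2-SVP and 30.3 kcal/mol at B3LYP-D3(BJ)/def2-TZVP: it moves by -0.1 kcal/mol.

That move has a median of +0.2 kcal/mol in its class (51 steps computed alike) and runs from -0.3 kcal/mol to +1.0 kcal/mol in eight of ten: this step lies inside that span.

The class's median move, +0.2 kcal/mol, is small: what counts on a next step of this class computed alike is the allowance: the barrier at B3LYP-D3(BJ)/def2-SVP with the median added came within 0.8 kcal/mol of the barrier at B3LYP-D3(BJ)/def2-TZVP in eight of ten or more of these steps.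

This step's own sum, 30.6 kcal/mol, misses its barrier at B3LYP-D3(BJ)/def2-TZVP by 0.3 kcal/mol: within the allowance; with nothing added the two barriers lie 0.1 kcal/mol apart; this step is itself among the 51 steps counted.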